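`CC[C:3]([CH:9]=[CH2:4])=[CH2:1].COC(=O)C[CH:5]=[O:8]`

Exam question: how high is the barrier of the step below at each level of theory applied to one set of optimised structures?

The ring of atoms in which the bonds change at the saddle point runs through six atoms, C1, C3, C9, C4, O8 and C5, in the reaction `CC[C:3]([CH:9]=[CH2:4])=[CH2:1].COC(=O)C[CH:5]=[O:8]>>CC[C:3]1=[CH:9][CH2:4][O:8][C@H:5](CC(=O)OC)[CH2:1]1`. As drawn, from left to right, this step is a hetero-Diels-Alder reaction of a diene with a heterodienophile. The diene `[CH2:4]=[CH:9][C:3](=[CH2:1])CC` carries an ethyl group on C3 and has methylene ends at C1 and C4. The partner `COC(=O)C[CH:5]=[O:8]` offers its aldehyde carbon C5 and oxygen O8, and C5 also bears the side chain with the ester group. Two bonds form: C1-C5 and C4-O8. C5-O8 drops to a single bond, C1-C3 and C9-C4 drop to single bonds, and C3-C9 rises to a double bond. The product `CC[C:3]1=[CH:9][CH2:4][O:8][C@H:5](CC(=O)OC)[CH2:1]1` has a six-membered ring containing O8.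

The saddle point and the minima on both sides were optimised at B3LYP-D3(BJ)/def2-SVP in the gas phase, and every other level is a single point on those structures. How high is the barrier at each level, and what is the reaction energy there? By how much does each barrier differ from the one at the optimisation level?

For the starting point, here the level is B3LYP-D3(BJ)/def2-SVP in the gas phase, energies are told in electronic energy and a barrier is measured from the separated molecules, save where something else is named. The optimised saddle point stands at a barrier of 15.9 kcal/mol above the separated molecules, in electronic energy at B3LYP-D3(BJ)/def2-SVP in the gas phase. A first single point yields a barrier of 23.1 kcal/mol above the separated molecules, in electronic energy at B3LYP/6-31G(d)//B3LYP-D3(BJ)/def2-SVP in the gas phase. A second yields a barrier of 19.7 kcal/mol above the separated molecules, in electronic energy at ωB97X-D/def2-SVP//B3LYP-D3(BJ)/def2-SVP in the gas phase. A third yields a barrier of 22.7 kcal/mol above the separated molecules, in electronic energy at ωB97X-D/6-311+G(d,p)//B3LYP-D3(BJ)/def2-SVP in the gas phase.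

Now the two ends of the path. The optimised minima yield a -30.1 kcal/mol reaction energy between the separate, relaxed molecules of the two sides, in electronic energy at B3LYP-D3(BJ)/def2-SVP in the gas phase. The single points on them begin with a -23.5 kcal/mol reaction energy between the separate, relaxed molecules of the two sides, in electronic energy at B3LYP/6-31G(d)//B3LYP-D3(BJ)/def2-SVP in the gas phase. Next comes a -35.4 kcal/mol reaction energy between the separate, relaxed molecules of the two sides, in electronic energy at ωB97X-D/def2-SVP//B3LYP-D3(BJ)/def2-SVP in the gas phase. Then comes a -29.0 kcal/mol reaction energy between the separate, relaxed molecules of the two sides, in electronic energy at ωB97X-D/6-311+G(d,p)//B3LYP-D3(BJ)/def2-SVP in the gas phase.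

What remains is the shift of each barrier against the optimisation level. Going from B3LYP-D3(BJ)/def2-SVP to B3LYP/6-31G(d)//B3LYP-D3(BJ)/def2-SVP, in electronic energy in the gas phase, raises the barrier, counted from the separated molecules, by 7.2 kcal/mol. Next, going from B3LYP-D3(BJ)/def2-SVP to ωB97X-D/def2-SVP//B3LYP-D3(BJ)/def2-SVP, in electronic energy in the gas phase, raises the barrier, counted from the separated molecules, by 3.8 kcal/mol. Finally, going from B3LYP-D3(BJ)/def2-SVP to ωB97X-D/6-311+G(d,p)//B3LYP-D3(BJ)/def2-SVP, in electronic energy in the gas phase, raises the barrier, counted from the separated molecules, by 6.8 kcal/mol.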